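`C=[C:3]1[O:8][C:9](=O)[C@:2]1(C)C(=O)N(C)C`

Let's start at C2, the quaternary carbon on the board: it carries a methyl group and the dimethylamide group, and it sits in a four-membered ring. Its two ring neighbours are C3 and C9. C3 bears an exocyclic methylene, C9 bears a carbonyl oxygen, and O8 links C3 to C9. Here is the step as we draw it: `C=[C:3]1[O:8][C:9](=O)[C@:2]1(C)C(=O)N(C)C>>C=[C:3]=[O:8].CN(C)C(=O)[C:2](C)=[C:9]=O`. Reading along the arrow, we see two bonds break, C2-C3 and C9-O8. C2-C9 rises to a double bond, and O8-C3 rises to a double bond. The methylene stays on C3, so one fragment holds C3 and O8. The methyl and dimethylamide groups stay on C2, so the other fragment holds C2 and C9. As drawn, from left to right, this step is a [2+2] cycloreversion of a 4-alkylidene beta-lactone to two ketenes.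

What might we say from the drawing alone? We have a blind forecast to work from. The forecaster reasoned that the step was the reverse of a ketene dimerization. It reasoned that the dimerization was strongly downhill. It expected the reverse to be clearly uphill. The forecaster argued that the amide on C2 would make the emerging ketene a conjugated cumulene. It expected a reaction energy somewhat smaller than for the unsubstituted case. The forecaster pictured the saddle point stretching two sigma bonds. It expected a barrier standing above the reaction energy.

We fix our terms now: the level is ωB97M-V/def2-TZVP//B3LYP-D3(BJ)/def2-SVP in the gas phase and the energies are given in electronic energy, unless something else is named; a barrier is counted from the reactant at its lowest located minimum. How high is the climb? The calculation gives a barrier of 50.5 kcal/mol in electronic energy above the reactant at its lowest located minimum at ωB97M-V/def2-TZVP//B3LYP-D3(BJ)/def2-SVP in the gas phase. The blind forecast of 42.0 kcal/mol for the barrier in electronic energy above the reactant at its lowest located minimum at ωB97M-V/def2-TZVP//B3LYP-D3(BJ)/def2-SVP in the gas phase was 8.5 kcal/mol too low.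

Where else can the count begin? The minimum at the reactant end of the path is a starting point of its own. Counting from there, we have a barrier of 50.6 kcal/mol in electronic energy above the minimum at the reactant end of the path at ωB97M-V/def2-TZVP//B3LYP-D3(BJ)/def2-SVP in the gas phase.

Next we keep the saddle point and the minima as they stand and change only the level. The barrier in electronic energy above the reactant at its lowest located minimum in the gas phase, always with the saddle point and the minima on both sides as optimised at B3LYP-D3(BJ)/def2-SVP, comes to 48.3 kcal/mol at B3LYP-D3(BJ)/def2-SVP, 54.1 kcal/mol at M06-2X/6-31G(d), 50.0 kcal/mol at M06-2X/def2-TZVP, 52.9 kcal/mol at PBE0-D3(BJ)/def2-SVP and 50.5 kcal/mol at ωB97M-V/def2-TZVP. We measure each shift against the level of the geometry. In electronic energy in the gas phase, the change from B3LYP-D3(BJ)/def2-SVP to M06-2X/6-31G(d)//B3LYP-D3(BJ)/def2-SVP raises the barrier, counted from the reactant at its lowest located minimum, by 5.8 kcal/mol. Likewise, in electronic energy in the gas phase, the change from B3LYP-D3(BJ)/def2-SVP to M06-2X/def2-TZVP//B3LYP-D3(BJ)/def2-SVP raises the barrier, counted from the reactant at its lowest located minimum, by 1.7 kcal/mol. And in electronic energy in the gas phase, the change from B3LYP-D3(BJ)/def2-SVP to PBE0-D3(BJ)/def2-SVP//B3LYP-D3(BJ)/def2-SVP raises the barrier, counted from the reactant at its lowest located minimum, by 4.6 kcal/mol.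

Now to where the step leads. We write down a reaction energy in electronic energy between the minima at the two ends of the path at ωB97M-V/def2-TZVP//B3LYP-D3(BJ)/def2-SVP in the gas phase that comes to 19.6 kcal/mol. We add a reaction energy in electronic energy between the minima at the two ends of the path at B3LYP-D3(BJ)/def2-SVP in the gas phase that comes to 17.0 kcal/mol. We also note a reaction energy in electronic energy between the separate, relaxed molecules of the two sides at ωB97M-V/def2-TZVP//B3LYP-D3(BJ)/def2-SVP in the gas phase that comes to 25.1 kcal/mol. The blind forecast of 18.0 kcal/mol for the reaction energy in electronic energy between the separate, relaxed molecules of the two sides at ωB97M-V/def2-TZVP//B3LYP-D3(BJ)/def2-SVP in the gas phase was 7.1 kcal/mol too low.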